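`CC(C)(C)C1([S@@H+:5][SiH2-:8])CC1`

A: One bond to make, Si8-H5, and one to break, S5-H5, in `CC(C)(C)C1([S@@H+:5][SiH2-:8])CC1>>CC(C)(C)C1([S:5][SiH3:8])CC1`. As drawn, from left to right, this step is a shift of a hydrogen from sulfur to silicon in the Lewis adduct of a silylene with a single thiol molecule, the second half of the insertion into the S-H bond, computed in the gas phase.

B: Read me the left side atom by atom.

A: S5 holds three partners: H5, Si8 and a carbon of the ring. It is drawn with a plus sign. Si8 is drawn with a minus sign and holds two hydrogens besides its bond to S5. The two signs stand on neighbouring atoms.

B: Now the carbon skeleton.

A: The ring has three carbons. One of them bears a tert-butyl group as well as the sulfur. None of these carbons carries a label, and the skeleton is drawn alike on both sides.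

B: Now the right side.

A: S5 has two partners, Si8 and the ring carbon, and no sign. Si8 holds the former H5, its two other hydrogens and S5, and has no sign either. Si8-S5 is drawn as a single bond on both sides. H5 is the one atom that changes partners as drawn.

B: Then H5 is the atom to follow, from S5 across to Si8. Settle the terms for the numbers.

A: Unless the sentence names something else, read every energy as electronic energy at B3LYP-D3(BJ)/def2-SVP in the gas phase and every barrier as measured from the minimum at the reactant end of the path. By bond order is meant the Wiberg bond order in the IAO basis, by charge the IAO charge. Along the path the bonds change in one stage.

B: Take a point on the path: how far is H5 from Si8 and from S5, and what is the energy there?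

A: In the calculation, at 24% of the stretch of the path in which the bonds change, the electronic energy at B3LYP-D3(BJ)/def2-SVP in the gas phase is 12.0 kcal/mol above the minimum at the reactant end of the path, with Si8-H5 at 2.01 Å (bond order 0.16), S5-H5 at 1.39 Å (0.81).

B: Where does the transition state lie?

A: The transition state comes at 60% of the stretch of the path in which the bonds change. The two forming and breaking bonds have made 57% of their change in bond order at the transition state, on average: by that measure (under 40% early, over 60% late) it is central; where it lies on the way, in per cent of the stretch, is another measure.

B: And Si8-H5 and S5-H5 at that point?

A: For the two bonds at H5, at 60% of the stretch of the path in which the bonds change, the electronic energy at B3LYP-D3(BJ)/def2-SVP in the gas phase is 14.9 kcal/mol above the minimum at the reactant end of the path, with Si8-H5 at 1.65 Å (bond order 0.54), S5-H5 at 1.63 Å (0.43). At 60% of that stretch the path is not yet at its end: the energy there lies 59.6 kcal/mol above the minimum at the product end of the path. The calculation gives a reaction energy of -44.7 kcal/mol at B3LYP-D3(BJ)/def2-SVP in the gas phase, in electronic energy, between the minima at the two ends of the path.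

B: How high is the barrier?

A: The step has a barrier of 14.9 kcal/mol at B3LYP-D3(BJ)/def2-SVP in the gas phase, in electronic energy, above the minimum at the reactant end of the path. Beside it stands a barrier of 19.2 kcal/mol at ωB97M-V/def2-TZVP//B3LYP-D3(BJ)/def2-SVP in the gas phase, in electronic energy, above the minimum at the reactant end of the path.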